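For the step `C[Si](C)(C)[CH:1]=[N+:4]=[N-:9].CS[CH:3]=[CH2:2]>>CS[C@@H:3]1[N:9]=[N:4][C@@H:1]([Si](C)(C)C)[CH2:2]1`, which bonds are new on the product side, which are gone, and what does the step come to from one side to the other? A trimethylsilyl group sits on C1, the carbon end of the diazo compound `C[Si](C)(C)[CH:1]=[N+:4]=[N-:9]`, and a methylthio group sits on C3 of the alkene `CS[CH:3]=[CH2:2]`, whose other carbon, C2, is a methylene end. As drawn, from left to right, this step is a 1,3-dipolar cycloaddition of a diazo compound to an alkene. In the diazo compound, C1 is double-bonded to N4, which carries a formal positive charge, and N4 is bonded to the terminal N9, which carries a formal negative charge. In the alkene, C2 and C3 are joined by a double bond. The product side holds one molecule, `CS[C@@H:3]1[N:9]=[N:4][C@@H:1]([Si](C)(C)C)[CH2:2]1`, a neutral five-membered ring of three carbons and two nitrogens with a nitrogen-nitrogen double bond in it. Two bonds form: C1-C2 forms between the silyl-bearing carbon and the methylene end, and N9-C3 forms between the terminal nitrogen and the sulfur-bearing carbon. No atom leaves, and no pair of bonded atoms comes apart. C1-N4 drops to a single bond, and C2-C3 drops to a single bond. The formal charges on N4 and N9 are absent from the drawn product. C1 and C3 each carry four different groups in the product and are drawn as stereocentres. Everything here is at B3LYP-D3(BJ)/def2-SVP in the gas phase, the geometries and harmonic frequencies too; throughout this class two molecules become one; for both reaction energies the reactant side's energy is taken off the product side's: a difference between the separate, relaxed molecules of the two sides; 298.15 K, every species an ideal gas at 1 atm. A correction of +18.8 kcal/mol leads from this step's reaction energy of -28.4 kcal/mol in electronic energy to -9.6 kcal/mol in free energy. The entropy term alone comes to +15.4 kcal/mol: the product is one molecule where two moved and turned freely, and that motion is now vibration; the rest of the correction, +3.4 kcal/mol, is zero-point energy and thermal enthalpy. Over all 22,021 computed steps in which two molecules become one, whatever their class, none larger than 28 non-hydrogen atoms, the median correction is +18.1 kcal/mol, four in five from +16.1 kcal/mol to +19.7 kcal/mol; for a step whose class is not counted, that gives: electronic reaction energy plus 18.1 kcal/mol, margin 2.0 kcal/mol. That margin comes from the classes counted, most of them cycloadditions, and does not hold for every class: many steps that join two molecules add only about 15 kcal/mol. In this one class 719 steps are counted: median correction +18.4 kcal/mol, four fifths of them between +17.2 kcal/mol and +19.5 kcal/mol; the step told here stands inside that range. Knowing the class sharpens the estimate: add 18.4 kcal/mol to the electronic reaction energy of a further step to reach the one in free energy, margin 1.2 kcal/mol, as far as that range reaches from the median; neither margin says how accurate a reaction energy is at this level: each measures the spread of the correction. This step by the coarser rule: -10.3 kcal/mol, against -9.6 kcal/mol from the calculation, a gap of 0.7 kcal/mol, inside that rule's margin of 2.0 kcal/mol. Worked with the class's median, -28.4 kcal/mol plus 18.4 kcal/mol comes to -10.0 kcal/mol, 0.4 kcal/mol from the computed -9.6 kcal/mol, inside the class's margin of 1.2 kcal/mol; on this step the class's rule is the closer of the two.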